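`c1ccc([C:1]#[N+:4][S-:9])cc1.CO[C:8](C)=[CH2:2]`

What stays the same in both reactions? You always start from the partner `c1ccc([C:1]#[N+:4][S-:9])cc1`, with its phenyl ring on C1 and then N4 and S9 in a row. An alkene meets it, and in both cases that alkene has a methyl group on C8 and a methylene end, C2. Here is the reaction as drawn for the methoxy member: `c1ccc([C:1]#[N+:4][S-:9])cc1.CO[C:8](C)=[CH2:2]>>CO[C@:8]1(C)[C:1](c2ccccc2)=[N:4][S:9][CH2:2]1`. Read the new bonds off the drawing: C1-C8 forms and S9-C2 forms, in the same step. C8-C2 drops to a single bond, and C1-N4 drops from a triple to a double bond. The atoms C1, N4, S9, C2 and C8 end up in one ring.

What, then, is changed? One group only. The methoxy member starts from `[CH2:2]=[C:8](C)OC`, the cyclopropyl member from `[CH2:2]=[C:8](C)C1CC1`. The group sits directly on C8, an atom that takes on a new bond in this step. So you have three questions to ask. What happens to the barrier? What happens at C1-C8, the bond at the carbon that carries the group? And what happens at the methylene end, where S9-C2 forms?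

Take the barrier to begin with. For all the energies here, the level is ωB97M-V/def2-TZVP//B3LYP-D3(BJ)/def2-SVP in the gas phase, the energies are given in electronic energy and a barrier is counted from the separated molecules, unless something else is named. In the calculation, from the methoxy member to the cyclopropyl member the barrier in electronic energy above the separated molecules at ωB97M-V/def2-TZVP//B3LYP-D3(BJ)/def2-SVP in the gas phase goes down by 4.5 kcal/mol, from 16.6 kcal/mol to 12.1 kcal/mol. Beside this stands a second comparison, in which the barrier in electronic energy above the separated molecules at B3LYP-D3(BJ)/def2-SVP in the gas phase for the cyclopropyl member, 8.3 kcal/mol, is lower than that for the methoxy member, 11.2 kcal/mol.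

Now open up each transition state. For what comes next, by bond order is meant the Wiberg bond order in the IAO basis, by charge the IAO charge, at B3LYP-D3(BJ)/def2-SVP. Where do the two new bonds stand relative to each other in the cyclopropyl member? There, S9-C2 and C1-C8 are about equally far along at the transition state of the cyclopropyl member. How evenly do the bonds change in each member? You find that the synchronicity at the transition state of the methoxy member, 1.00, is larger than that at the transition state of the cyclopropyl member, 0.94. And how far has each member come overall? On this count, the two members are about the same in the mean share of their change in bond order that the two forming bonds have made and the charge on S9, all at the transition state. Where on the path do you find the saddle points? The calculation places them clearly: the transition state is early in both members. And where does the step end? At the ring, the reaction energy in electronic energy between the separate, relaxed molecules of the two sides at ωB97M-V/def2-TZVP//B3LYP-D3(BJ)/def2-SVP in the gas phase for the cyclopropyl member, -47.9 kcal/mol, is lower than that for the methoxy member, -45.3 kcal/mol.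

Now look at the charges, beginning with the carbon that carries the group. For C8, the charge on C8 at the transition state of the cyclopropyl member, 0.00 e, is more negative than that at the transition state of the methoxy member, 0.18 e. Its new partner is next: the methoxy member has C1 with a charge of 0.08 e at the transition state of the methoxy member, and the cyclopropyl member has C1 with a charge of 0.10 e at the transition state of the cyclopropyl member. What about the methylene end? For C2, the charge on C2 at the transition state of the cyclopropyl member, -0.30 e, is more positive than that at the transition state of the methoxy member, -0.35 e.

And the barrier, set beside the charge on C2?

In this pair the lower barrier in electronic energy above the separated molecules at ωB97M-V/def2-TZVP//B3LYP-D3(BJ)/def2-SVP in the gas phase goes with the less negative charge on C2 at the transition state.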